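In `COCC(C)(C)[CH:5]=[O+:6][BH-:8](C)C>>COCC(C)(C)[CH2:5][O:6][B:8](C)C`, C5 stands next to a quaternary carbon that carries two methyl groups and a methoxymethyl group, and B8 carries two methyl groups beside H8. As drawn, from left to right, this step is a hydride shift from boron to carbon in the Lewis adduct of a borane and a carbonyl compound. The left side is one molecule, `COCC(C)(C)[CH:5]=[O+:6][BH-:8](C)C`: an aldehyde whose carbonyl oxygen O6 is bound to a dimethylborane unit. Its drawing puts a formal positive charge on O6 and a formal negative charge on B8, and the two cancel, leaving the adduct neutral overall. C5 is drawn there with a double bond to O6 and with one hydrogen of its own, and H8 is drawn on boron, with no bond to carbon. The right side is also one molecule, `COCC(C)(C)[CH2:5][O:6][B:8](C)C`: an alkoxy dimethylborane in which no atom carries a formal charge. The new bond is H8-C5, and C5 now bears two hydrogens as a methylene carbon. B8-H8 breaks, which leaves B8 with three bonds. C5-O6 drops to a single bond. Both reaction energies are taken between the reactant and the product, each at its lowest located minimum, the reactant side's energy being taken off the product side's; geometries, harmonic frequencies and energies are all computed at B3LYP-D3(BJ)/def2-SVP in the gas phase; the class is one in which one molecule becomes another; each species counts as an ideal gas at 1 atm, 298.15 K. This step's reaction energy: -46.7 kcal/mol in electronic energy, -43.9 kcal/mol in free energy; the correction is +2.8 kcal/mol. The entropy term alone comes to +0.6 kcal/mol: as many molecules leave as entered, and what changes is mostly vibration; the remaining +2.2 kcal/mol of the correction comes from zero-point energy and thermal enthalpy. Taking every class together, over 14,077 computed steps in which one molecule becomes another, none larger than 26 non-hydrogen atoms, 0.0 kcal/mol is the median correction, and from -1.7 kcal/mol to +2.8 kcal/mol lie four in five; where no class is known, nothing is added to the electronic reaction energy; keep a margin of 2.8 kcal/mol. For the 253 steps counted in this class alone the correction has a median of +2.8 kcal/mol and spans +1.7 kcal/mol to +3.7 kcal/mol in four cases of five; this step's own correction lies inside that range. For a further step of the class: add 2.8 kcal/mol to its electronic reaction energy to obtain the one in free energy; margin 1.1 kcal/mol, that range's farthest reach from its median; it is the correction's spread that the margin measures: how accurate the reaction energy is at this level is another matter. Here the rule by the count of molecules leaves -46.7 kcal/mol as it stands, and the calculation gives -43.9 kcal/mol: a gap of 2.8 kcal/mol, inside that rule's margin of 2.8 kcal/mol. The class's rule on this step: -46.7 kcal/mol plus 2.8 kcal/mol gives -43.9 kcal/mol, which is the computed value to the tenth; on this step the class's rule is the closer of the two.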